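On the left of `C/[CH:6]=[CH:5]/[CH:8]=[CH2:2].C[C:1]1=[CH:4]CCC1=O>>C[C@H:6]1[CH:5]=[CH:8][CH2:2][C@@H:4]2CCC(=O)[C@:1]12C`, C6 carries a methyl group and C2 is a methylene end of the four-carbon chain. In the five-membered ring of the other partner, C1 carries a methyl group and stands next to the ketone carbon, and C4 carries one hydrogen. Two bonds form, C2-C4 and C6-C1. C4-C1 drops to a single bond, C2-C8 drops to a single bond, C5-C6 drops to a single bond, and C8-C5 rises to a double bond. In the product, C1 has four carbon neighbours and no hydrogen.

The step drawn here, read from left to right, is a Diels-Alder reaction.

The forecaster judged the pairing of C2 with C4 and of C6 with C1 to be the less favourable one, probably mistakenly, since this is the "ortho" orientation that is normally favoured. It reasoned that the new quaternary centre at C1 would push the barrier up. The forecaster expected the trade of pi bonds for single bonds to be favourable overall. It also expected a somewhat smaller gain than in a simpler case, since the conjugation of the ketone would be lost and the substituents on C1 would meet the methyl-bearing C6.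

How high, then, is the barrier? For what follows, unless something else is named, barriers are counted from the separated molecules and given in electronic energy, in the gas phase, at ωB97M-V/def2-TZVP//B3LYP-D3(BJ)/def2-SVP. This step's numbers are for its exo transition state, which lies above the endo one. The calculation places the saddle point at a barrier of 20.6 kcal/mol above the separated molecules, in electronic energy at ωB97M-V/def2-TZVP//B3LYP-D3(BJ)/def2-SVP in the gas phase. The blind forecast of 27.0 kcal/mol for the barrier in electronic energy above the separated molecules at ωB97M-V/def2-TZVP//B3LYP-D3(BJ)/def2-SVP in the gas phase came out 6.4 kcal/mol too high.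

Two partners offer two starting points: the separated molecules and the complex that they form. The second of these yields a barrier of 22.8 kcal/mol above the complex of the two partners, in electronic energy at ωB97M-V/def2-TZVP//B3LYP-D3(BJ)/def2-SVP in the gas phase. The two zeros can also be compared at the level of the geometry. Counted from the complex of the two partners the barrier in electronic energy at B3LYP-D3(BJ)/def2-SVP in the gas phase is 4.0 kcal/mol higher than counted from the separated molecules. The depth of the complex is no sharp number here: in a double-zeta basis close partners borrow each other's basis functions, and that lowers both the complex and the transition state by a few kcal/mol against the separated molecules.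

The choice of level is a separate matter. Keeping the structures of the saddle point and of the minima on both sides as B3LYP-D3(BJ)/def2-SVP gave them, the barrier in electronic energy above the separated molecules in the gas phase is 12.9 kcal/mol at B3LYP-D3(BJ)/def2-SVP, 11.1 kcal/mol at PBE0-D3(BJ)/def2-SVP, 14.7 kcal/mol at PBE0-D3(BJ)/def2-TZVP, 20.9 kcal/mol at ωB97X-D/def2-TZVP and 20.6 kcal/mol at ωB97M-V/def2-TZVP. Set against the geometry's own level, from B3LYP-D3(BJ)/def2-SVP to PBE0-D3(BJ)/def2-SVP//B3LYP-D3(BJ)/def2-SVP the barrier, counted from the separated molecules, falls by 1.8 kcal/mol; both barriers are in electronic energy in the gas phase. Then, from B3LYP-D3(BJ)/def2-SVP to PBE0-D3(BJ)/def2-TZVP//B3LYP-D3(BJ)/def2-SVP the barrier, counted from the separated molecules, rises by 1.8 kcal/mol; both barriers are in electronic energy in the gas phase. Finally, from B3LYP-D3(BJ)/def2-SVP to ωB97X-D/def2-TZVP//B3LYP-D3(BJ)/def2-SVP the barrier, counted from the separated molecules, rises by 8.0 kcal/mol; both barriers are in electronic energy in the gas phase.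

A continuum solvent comes last. Going from the gas phase to a conductor-like polarizable continuum model of toluene at B3LYP-D3(BJ)/def2-SVP, in electronic energy, moves the barrier, counted from the separated molecules, by 0.4 kcal/mol: the two values count as about the same, and going from the gas phase to the SMD (solvation model based on density) continuum model of toluene at B3LYP-D3(BJ)/def2-SVP, in electronic energy, raises the barrier, counted from the separated molecules, by 1.7 kcal/mol. Likewise, going from the gas phase to a conductor-like polarizable continuum model of acetonitrile at B3LYP-D3(BJ)/def2-SVP, in electronic energy, moves the barrier, counted from the separated molecules, by 0.6 kcal/mol: the two values count as about the same, and going from the gas phase to the SMD (solvation model based on density) continuum model of acetonitrile at B3LYP-D3(BJ)/def2-SVP, in electronic energy, raises the barrier, counted from the separated molecules, by 1.2 kcal/mol.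

The step leads to a reaction energy of -37.5 kcal/mol between the separate, relaxed molecules of the two sides, in electronic energy at ωB97M-V/def2-TZVP//B3LYP-D3(BJ)/def2-SVP in the gas phase. The blind forecast of -33.0 kcal/mol for the reaction energy in electronic energy between the separate, relaxed molecules of the two sides at ωB97M-V/def2-TZVP//B3LYP-D3(BJ)/def2-SVP in the gas phase came out 4.5 kcal/mol too high. The path itself has a reaction energy of -31.5 kcal/mol between the minima at the two ends of the path, in electronic energy at ωB97M-V/def2-TZVP//B3LYP-D3(BJ)/def2-SVP in the gas phase. The geometry's own level has a reaction energy of -27.0 kcal/mol between the minima at the two ends of the path, in electronic energy at B3LYP-D3(BJ)/def2-SVP in the gas phase.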